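Two rival paths start from the same pair of molecules, `C1=CC2(C=C1)CC2` and `O=Cc1cc(F)cc(F)c1`, and what differs between them is a name: one goes by endo, the other by exo. What does each path do to the bonds? Exactly the same thing, and you can read it off the labelled reaction: `C1CC12[CH:2]=[CH:4][CH:1]=[CH:7]2.Fc1cc(F)cc([CH:6]=[O:5])c1>>Fc1cc(F)cc([C@H:6]2[C@@H:2]3C4(CC4)[C@@H:7]([CH:1]=[CH:4]3)[O:5]2)c1`.

Take it atom by atom, and keep the labels in front of you. In `C1CC12[CH:2]=[CH:4][CH:1]=[CH:7]2`, C2 is double-bonded to C4, C1 is double-bonded to C7, and a single bond joins C4 to C1. C2 and C7 are the two ends of this diene, and both are attached to the ring carbon that also belongs to the three-membered ring. In `Fc1cc(F)cc([CH:6]=[O:5])c1`, C6 carries the difluorophenyl ring and is double-bonded to O5.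

Now, which bonds must change? Two bonds form: C2-C6 and C7-O5. C2-C4 drops to a single bond, C1-C7 drops to a single bond, C6-O5 drops to a single bond, and C4-C1 rises to a double bond. The three-membered ring stays as drawn. Count the reacting atoms, C2, C4, C1, C7, O5 and C6, and you have a ring of six atoms at the transition state, on both paths.

So where do the paths part? Look at what each one ends in. The endo path leads to `Fc1cc(F)cc([C@@H:6]2[O:5][C@@H:7]3[CH:1]=[CH:4][C@H:2]2C32CC2)c1` and the exo path to `Fc1cc(F)cc([C@H:6]2[O:5][C@@H:7]3[CH:1]=[CH:4][C@H:2]2C32CC2)c1`. Can you tell these two apart by their connections? You cannot: each has a new six-membered ring holding O5, bridged by the carbon that carries the three-membered ring. They differ in the configuration at C6 alone, the carbon that bears the difluorophenyl ring.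

That leaves three open questions for you. How high is the barrier on each path? How do the two products compare in energy? And what do the two transition states look like side by side?

Begin with the heights, and fix the ground rules before any number: here the level is ωB97M-V/def2-TZVP//B3LYP-D3(BJ)/def2-SVP in the gas phase, energies are told in electronic energy and a barrier is measured from the separated molecules, save where something else is named. How high, then, are the two transition states? In the calculation, from the endo path to the exo path the barrier in electronic energy above the separated molecules at ωB97M-V/def2-TZVP//B3LYP-D3(BJ)/def2-SVP in the gas phase goes up by 2.0 kcal/mol, from 20.0 kcal/mol to 22.0 kcal/mol. What verdict do those two barriers give? The endo path is favoured over the exo path, of the paths computed.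

And the products, with their one differing centre? The reaction energy in electronic energy between the separate, relaxed molecules of the two sides at ωB97M-V/def2-TZVP//B3LYP-D3(BJ)/def2-SVP in the gas phase on the endo path, -7.4 kcal/mol, and that on the exo path, -7.3 kcal/mol, are about the same.

Now turn to the transition states themselves. You want to know where each one stands on its path, how far the new bonds have come and how the charge is spread over the atoms that join up. A word on terms first: by bond order is meant the Wiberg bond order in the IAO basis, by charge the IAO charge, at B3LYP-D3(BJ)/def2-SVP. Where do the two saddle points stand? The transition state is central in both paths. And the new bonds C2-C6 and C7-O5, with the charges on C2, C7, C6 and O5? The two paths are about the same in the share of its change in bond order that C2-C6 has made, the share of its change in bond order that C7-O5 has made, the charge on C2, the charge on C7, the charge on C6 and the charge on O5, all at the transition state.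

Last, look at the two barriers once again, this time from the method that produced the geometries. The barrier in electronic energy above the separated molecules at B3LYP-D3(BJ)/def2-SVP in the gas phase on the exo path, 19.4 kcal/mol, is higher than that on the endo path, 17.8 kcal/mol.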